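`CC(C)C[C:9]1=[CH:6][CH2:4][C:1](=[O:7])[C@@H:8]1C`

Bonds to track by label, C4-C1 and C8-C1, in this step: `CC(C)C[C:9]1=[CH:6][CH2:4][C:1](=[O:7])[C@@H:8]1C>>CC(C)C/[C:9]([CH:6]=[CH2:4])=[CH:8]\C.[C-:1]#[O+:7]`.

As drawn, from left to right, this step is a cheletropic loss of carbon monoxide from a cyclic ketone to a diene.

The left side is one molecule, `CC(C)CC1=CCC(=O)[C@@H]1C`, a cyclic ketone built on a five-membered carbon ring with one double bond in the ring. The right side is two molecules: the open-chain diene `C=C/C(=C/C)CC(C)C` and carbon monoxide, `[C-]#[O+]`.

The carbonyl carbon C1 sits between the methylene carbon C4 and the ring carbon C8, and both of those links are gone on the product side: C4-C1 breaks, and C8-C1 breaks. C1 and O7 are the whole of the small product, and C1-O7 rises to a triple bond. No two atoms that stand apart in the ketone are joined in the products. The new double bonds lie in the diene: C4-C6 rises to a double bond, and C9-C8 rises to a double bond. C6-C9, the ring double bond of the ketone, drops to a single bond and becomes the link between the two double bonds. C4 ends up as the methylene end of the diene.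

C8 carries the methyl group and is the one stereocentre drawn in the ketone; on the product side it is an alkene carbon and the stereocentre is gone. C9 carries the isobutyl group. Across C9-C8 the diene is drawn with the methyl and isobutyl groups cis.

The two reaction energies told here are taken between the separate, relaxed molecules of the two sides, as the product side's energy less the reactant side's; energies, geometries and harmonic frequencies alike come from B3LYP-D3(BJ)/def2-SVP, gas phase; in this class one molecule becomes two; each species counts as an ideal gas at 1 atm, 298.15 K.

This step's reaction energy: 29.9 kcal/mol in electronic energy, 15.0 kcal/mol in free energy; the correction is -14.9 kcal/mol.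

-12.4 kcal/mol is the entropy term by itself: splitting one molecule into two trades vibration for translation and rotation; the remaining -2.5 kcal/mol of the correction comes from zero-point energy and thermal enthalpy.

Over all 8,144 computed steps in which one molecule becomes two, whatever their class, none larger than 24 non-hydrogen atoms, around a median of -15.1 kcal/mol, four in five of the corrections lie from -17.1 kcal/mol to -13.3 kcal/mol; without a class to go by, the estimate is the electronic reaction energy less 15.1 kcal/mol, give or take 2.0 kcal/mol. That margin comes from the steps counted, most of which lose a small molecule, and does not hold for every class: many steps that split a molecule take off about 18 kcal/mol.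

Narrowed to this class (454 counted steps) the median correction is -14.8 kcal/mol and four in five fall between -15.3 kcal/mol and -14.1 kcal/mol; this step lies inside that range.

The reaction energy in free energy of a further step of this class is estimated by its electronic reaction energy less 14.8 kcal/mol, the margin being 0.7 kcal/mol (how far that range reaches from its median); both margins are on the correction between the two kinds of energy, neither on the level's own error.

The coarser rule, worked on this step, gives 14.8 kcal/mol where the calculation has 15.0 kcal/mol: 0.2 kcal/mol apart, inside the coarser rule's margin of 2.0 kcal/mol.

The class's rule, worked likewise: 29.9 kcal/mol less 14.8 kcal/mol gives 15.1 kcal/mol, 0.1 kcal/mol from the computed 15.0 kcal/mol, inside the class's margin of 0.7 kcal/mol; of the two the class's rule lands nearer.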